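One reactant, `CN(C)CC#N`, carries two methyl groups and a cyanomethyl group on a single nitrogen, and five different sets of bonds can change in it. In the labelled form `C[N:9]([CH3:6])[CH2:1]C#N`, channel 1 breaks C6-H6 on a methyl group and C1-H1 on the methylene group; H6-H1 forms, and the product side is `[CH2-][N+](C)=CC#N` with `[H][H]`. Channel 3, written `C[N:9]([CH3:11])[CH2:1][C:3]#[N:4]>>C[N:9]=[CH2:11].[NH:4]=[C:3]=[CH2:1]`, breaks C11-H11 and N9-C1 while N4-H11 forms at the nitrile nitrogen, and the reacting atoms form a ring of six atoms at the transition state. Channel 4 has a methyl hydrogen on nitrogen in the product: C11-H11 breaks, N9-H11 forms, and the product is `[CH2-:11][NH+:9](C)CC#N`. Channel 2 does the same with a methylene hydrogen: C1-H1 breaks, N9-H1 forms, and the product is `C[NH+:9](C)[CH-:1]C#N`. Channel 5 touches no hydrogen: C1-C3 breaks, C1-N4 forms, and the cyano group appears turned round in `[C-]#[N+]CN(C)C`.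

How far has each changing bond come at its saddle point, and how high is each barrier? A convention comes before the answers: charges are IAO charges and bond orders are Wiberg bond orders in the IAO basis, at B3LYP-D3(BJ)/def2-SVP on the data set's geometries.

In channel 1 three bonds to hydrogen change. On their shares: H6-H1 has made 60% of its change in bond order at the transition state of channel 1, C6-H6 has made 65% of its change in bond order, and C1-H1 has made 68% of its change in bond order. Set side by side, C6-H6 and H6-H1 are about equally far along at the transition state of channel 1, and C1-H1 and C6-H6 are about equally far along at the transition state of channel 1. The two hydrogen atoms appear as H6 with a charge of -0.02 e at the transition state of channel 1 and H1 with a charge of 0.00 e. On its position, the transition state of channel 1 is late.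

In channel 3 the hydrogen shift and the cleavage at nitrogen share one ring. Here N4-H11 has made 63% of its change in bond order at the transition state of channel 3, C11-H11 has made 61% of its change in bond order, and N9-C1 has made 60% of its change in bond order. For the two breaking bonds, C11-H11 and N9-C1 are about equally far along at the transition state of channel 3. The shifted hydrogen is H11 with a charge of 0.20 e at the transition state of channel 3, and the transition state of channel 3 is late.

Channels 4 and 2 each change two bonds at one hydrogen, between a carbon and the nitrogen next to it. In channel 4, N9-H11 has made 63% of its change in bond order at the transition state of channel 4, and C11-H11 has made 66% of its change in bond order. The carbon and the hydrogen are C11 with a charge of -0.59 e and H11 with a charge of 0.31 e, and the transition state of channel 4 is late. In channel 2, N9-H1 has made 54% of its change in bond order at the transition state of channel 2, and C1-H1 has made 60% of its change in bond order. The corresponding atoms are C1 with a charge of -0.41 e and H1 with a charge of 0.32 e, and the transition state of channel 2 is central.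

Channel 5 involves only the methylene carbon and the two atoms of the cyano group. There C1-N4 has made 15% of its change in bond order at the transition state of channel 5, and C1-C3 has made 74% of its change in bond order. Accordingly, C1-C3 is further along than C1-N4 at the transition state of channel 5. The three atoms are C1 with a charge of -0.03 e at the transition state of channel 5, C3 with a charge of -0.28 e and N4 with a charge of -0.35 e, and the transition state of channel 5 is central.

Now the energies: energies are given in electronic energy at ωB97X-D3/def2-TZVP in the gas phase, unless something else is named, and a barrier is counted from the reactant as the data set optimised it. The energies at ωB97X-D3/def2-TZVP are those of the data set of Grambow, Pattanaik and Green; the set checked for each saddle point that the motion of the imaginary mode fits the bonds that change and reports no path followed down from any of them; bond orders, charges and any energy named at B3LYP-D3(BJ)/def2-SVP are ours, on the data set's geometries. The five barriers stand in rising order of the barrier in electronic energy at ωB97X-D3/def2-TZVP in the gas phase (above the reactant as the data set optimised it): channel 5, 46.2 kcal/mol; channel 2, 68.9 kcal/mol; channel 1, 71.4 kcal/mol; channel 3, 73.4 kcal/mol; channel 4, 83.8 kcal/mol. The series spans a range of 37.6 kcal/mol between the smallest and the largest value of the barrier in electronic energy at ωB97X-D3/def2-TZVP in the gas phase (above the reactant as the data set optimised it) in the series. The reaction energies stand in rising order of the reaction energy in electronic energy at ωB97X-D3/def2-TZVP in the gas phase (between the two sides as the data set optimised them): channel 5, 17.9 kcal/mol; channel 3, 32.1 kcal/mol; channel 2, 41.9 kcal/mol; channel 1, 54.2 kcal/mol; channel 4, 67.9 kcal/mol. For two of the channels told, the barrier in electronic energy at ωB97X-D3/def2-TZVP in the gas phase (above the reactant as the data set optimised it) of channel 5 lies 22.7 kcal/mol below that of channel 2. No winner is named among these channels: the data set holds further channels from this reactant that are not told here.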